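Put yourself where the forecaster stood. It could see the structures, the two bonds that change, the level and the medium; it could see no number from the calculation. Here is what you both have in front of you: `O=C(c1nc2c(C(F)(F)F)cc(-c3ccoc3)cn2[c:5]1[Cl:3])N1CCN(c2ccccc2)CC1.C1CC[NH:4]C1>>O=C(c1nc2c(C(F)(F)F)cc(-c3ccoc3)cn2[c:5]1[NH+:4]1CCCC1)N1CCN(c2ccccc2)CC1.[Cl-:3]`.

What happens here is an attack by a neutral amine on a chlorine-bearing heteroaryl carbon.

Read the drawing from the left. In the substrate C5 carries Cl3, and its two ring neighbours are the bridgehead nitrogen and the carbon that bears the amide. The pyrrolidine brings N4 with its hydrogen. On the right C5-N4 forms, C5-Cl3 breaks, N4 carries a formal positive charge and Cl3 stands alone as chloride.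

What could one argue from this alone? The forecaster reasoned that C5 would be a poor electrophile because the lone pair of the bridgehead nitrogen would feed density into the ring. The forecaster expected the neighbouring amide carbonyl to help by accepting negative charge. It also expected some pull from the ring nitrogen and the trifluoromethyl group. The forecaster reasoned that charge separation in the gas phase would dominate the energetics. It concluded that no stable adduct would form. It pictured a single concerted event that coupled nitrogen addition to chloride loss. From these points the forecaster inferred a figure for the barrier.

And the two bonds? The forecaster judged that the carbon would have to be substantially bonded to the amine before the ring could push out chloride. It expected a tight C5-N4 contact and a clearly stretched C5-Cl3.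

Now you turn to the calculation. The energies and coordinates were obtained with OrbMol v2 (a neural network potential). Keep one convention in mind: gas-phase free energy (Grimme's treatment of low modes, at 298 K and 1 atm) is meant, measured from the complex of both partners.

How high is the step? The calculation puts it at a 28.6 kcal/mol barrier. The blind forecast of 40.0 kcal/mol for the barrier turned out 11.4 kcal/mol too high. One conformer and arrangement of the partners was followed, and a lower one is not ruled out.

And the balance of the step? Next comes a -3.2 kcal/mol reaction energy between the two end minima, with the products together as an ion pair.

Look at the geometry now, and at the bonds themselves. Wiberg bond orders and charges were taken from GFN2-xTB.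

What about the bond that forms? In the product you meet C5-N4 measuring 1.43 Å at the product end. The saddle point shows a C5-N4 bond order of 0.53 at the transition state and C5-N4 measuring 1.77 Å at the transition state. The guess of 1.65 Å for C5-N4 was 0.12 Å too short.

Then the bond that breaks. In the reactant you meet C5-Cl3 measuring 1.70 Å at the start of the path. The saddle point shows a C5-Cl3 bond order of 0.87 in the transition state and C5-Cl3 measuring 1.83 Å at the transition state. The guess of 2.25 Å for C5-Cl3 turned out 0.42 Å too long. The potential approximates ωB97M-V in def2-TZVPD. The energy of the saddle point was lowered by three tenths of a kcal/mol, a shift fitted to DFT on similar steps. A hydrogen bond that is not drawn joins a hydrogen on nitrogen of the pyrrolidine to a carbonyl oxygen of the substrate at the transition state and at the end.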